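In `Br/[CH:9]=[CH:6]/[CH:1]=[CH2:4].CNC(=O)[CH:2]=[CH2:8]>>CNC(=O)[C@@H:2]1[CH2:4][CH:1]=[CH:6][C@H:9](Br)[CH2:8]1`, C4-C2 and C9-C8 have to be made: which other bonds change, what sits at each reacting atom, and how large is the step's barrier?

As drawn, from left to right, this step is a Diels-Alder reaction.

Two bonds form, C4-C2 and C9-C8, and no bond breaks. C4-C1, C6-C9 and C2-C8 each drop to a single bond, and C1-C6 rises to a double bond. The diene `[CH2:4]=[CH:1]/[CH:6]=[CH:9]/Br` is a chain of four carbons. C4 is a methylene end, double-bonded to C1; C1 and C6 each carry one hydrogen and are joined by a single bond; C6 is double-bonded to C9, which carries one hydrogen and the bromine. The dienophile `[CH2:8]=[CH:2]C(=O)NC` has two alkene carbons: the methylene end C8, and C2, which carries one hydrogen and the methylcarbamoyl group, a carbonyl whose nitrogen bears one hydrogen and a methyl group. At the saddle point the reacting atoms form a ring of six atoms, and the shape there is endo, with the amide carbonyl group s-cis to the C2-C8 double bond. The product `CNC(=O)[C@@H:2]1[CH2:4][CH:1]=[CH:6][C@H:9](Br)[CH2:8]1` holds a new six-membered carbon ring. In it, C2 bears the methylcarbamoyl group, C9 bears the bromine, and C4 and C8 are methylene groups; C2 and C9 are drawn as stereocentres.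

One level throughout, B3LYP-D3(BJ)/def2-SVP, geometries and harmonic frequencies included; 298.15 K, ideal gases at 1 atm each; in this class two molecules meet at the saddle point; each barrier is taken from the separated molecules. From electronic to Gibbs free energy a barrier adds three changes: zero-point energy, thermal enthalpy, and entropy times minus the temperature. A correction of +15.2 kcal/mol leads from this step's barrier of 11.5 kcal/mol in electronic energy to 26.7 kcal/mol in free energy. Two molecules become one unit at the saddle point, so free motion turns into vibration: the entropy term alone comes to +14.3 kcal/mol. 3,917 of this class's steps give a median correction of +15.0 kcal/mol; their middle four fifths span +14.2 kcal/mol to +15.8 kcal/mol; the step told here lies inside that range. To estimate a further step of this class, add 15.0 kcal/mol to its electronic barrier and expect to be within 0.8 kcal/mol, as for at least four in five counted steps. 11.5 kcal/mol plus 15.0 kcal/mol makes 26.5 kcal/mol; computed: 26.7 kcal/mol; the gap, 0.2 kcal/mol, lies inside the margin.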